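Start with what you can read off the drawing, the groups that sit on and next to the reacting atoms: `C[O:8][CH:1](C)/[N:4]=[CH:2]\C>>C[O:8][CH:2](C)/[N:4]=[CH:1]/C`. The steps classed with this one are steps that start from one molecule, taken from a public data set and computed anew; they share one pattern of bonds with it: a carbon-oxygen bond forms, a carbon-oxygen bond breaks, a carbon-nitrogen single bond becomes a double bond and a carbon-nitrogen double bond becomes a single bond. Of a structure only the changing bonds, and which of them have an atom in common, decide on membership; 9 non-hydrogen atoms is the largest member's size.

What is the starting molecule? It is an open chain built around one carbon-nitrogen double bond, the one between N4 and C2. C1 is tied to N4 by a single bond, and it carries a methoxy group through O8, a methyl group and a hydrogen. C2 carries a methyl group and a hydrogen. In the drawing of the reactant, C1 and the methyl group on C2 stand on the same side of the double bond. Which bonds change, then? You can see that C1-O8 breaks and C2-O8 forms, so the methoxy group changes its carbon, with N4 lying between the two. C2-N4 drops to a single bond, and C1-N4 rises to a double bond. At the saddle point, C1, N4, C2 and O8 form a ring of four atoms. And what is new in the product? C2 now bears the methoxy group, and C1, doubly bonded to N4, bears just its methyl group and a hydrogen, with that methyl group and C2 drawn on opposite sides of the double bond.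

Both barriers count from the minimum at the reactant end of the path, at B3LYP-D3(BJ)/def2-SVP in the gas phase, with geometries and harmonic frequencies of that level; in this class one molecule passes through the saddle point. To the electronic barrier is added the change in zero-point energy, the energy that a molecule's vibrations keep even at absolute zero. This step's barrier goes from 58.2 kcal/mol in electronic energy to 55.7 kcal/mol with zero-point energy: by -2.5 kcal/mol. Four in five of 66 counted steps of the class show a correction from -2.8 kcal/mol to -1.3 kcal/mol, median -2.2 kcal/mol; this step's correction lies inside that range. A margin of 0.9 kcal/mol around the electronic barrier less 2.2 kcal/mol took in at least four in five of these steps: keep it for a further step. What the median correction gives here, 56.0 kcal/mol, misses the computed 55.7 kcal/mol by 0.3 kcal/mol: inside the margin.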